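`C[C:2](C)=[N+:4]=[N-:1].C[C:3](C)=[S:7]`

Two methyl groups sit on C2 of the diazo compound `C[C:2](C)=[N+:4]=[N-:1]`, and two further methyl groups sit on C3 of the thiocarbonyl compound `C[C:3](C)=[S:7]`. The product side holds a single molecule, `C[C:2]1(C)[N:4]=[N:1][C:3](C)(C)[S:7]1`. As drawn, from left to right, this step is a 1,3-dipolar cycloaddition of a diazo compound to a thiocarbonyl group. On the reactant side, N4 bears a formal positive charge and the terminal atom N1 a formal negative charge, while S7 is the terminal atom of the thiocarbonyl group. Two bonds are new on the product side. C2-S7 forms between the diazo carbon and the sulfur atom, and N1-C3 forms between the terminal nitrogen atom and the thiocarbonyl carbon. C2-N4 drops to a single bond, and S7-C3 drops to a single bond. The product has a ring of five atoms, in the sequence C2, N4, N1, C3, S7, and no atom in it bears a formal charge. In this class two molecules become one; a single level serves throughout, B3LYP-D3(BJ)/def2-SVP in the gas phase, for geometries and harmonic frequencies too; each reaction energy is the difference between the separate, relaxed molecules of the two sides: what the product side has, less what the reactant side has. This step has an electronic reaction energy of -33.9 kcal/mol; with zero-point energy it stands at -29.9 kcal/mol: a correction of +4.0 kcal/mol. The correction is a change in zero-point energy, the energy that every vibration keeps even at absolute zero: where two molecules join, part of their translation and rotation turns into new vibrations, which add to the product side's zero-point energy. For the 22,029 computed steps of whatever class in which two molecules become one, the largest with 28 non-hydrogen atoms, +4.5 kcal/mol is the median correction, and from +3.4 kcal/mol to +5.6 kcal/mol lie four in five; so a step of no known class is estimated by its electronic reaction energy plus 4.5 kcal/mol, with 1.1 kcal/mol as the margin. That count is mostly of cycloadditions, though, and a whole class of any kind can lie outside its margin. Counting this class alone, 71 steps give a median correction of +4.0 kcal/mol, four in five between +3.4 kcal/mol and +4.7 kcal/mol; the step told here stands inside that range. Knowing the class sharpens the estimate: add 4.0 kcal/mol to the electronic reaction energy of a further step to reach the one with zero-point energy, margin 0.7 kcal/mol, as far as that range reaches from the median; such a margin covers the correction alone and says nothing of how accurate either reaction energy is. On this step, by the count of molecules alone, -33.9 kcal/mol plus 4.5 kcal/mol gives -29.4 kcal/mol, 0.5 kcal/mol from the computed -29.9 kcal/mol: inside the count's margin of 1.1 kcal/mol. With the class's median, -33.9 kcal/mol plus 4.0 kcal/mol, the estimate for this step, -29.9 kcal/mol, meets the computed value to the tenth; on this step the class's rule is the closer of the two.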